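Notes to self: what "the barrier" means for this step, worked through kind by kind.

The reaction as drawn: `CC[CH:1]=[N+:5]=[N-:9].C[C:2](C(=O)C(F)(F)F)=[CH2:3]>>CC[C@@H:1]1[N:5]=[N:9][CH2:3][C@:2]1(C)C(=O)C(F)(F)F`. In the left molecule, C1 carries an ethyl group and one hydrogen and is bonded to N5, with N9 at the end of the chain. N5 has the drawn plus charge and N9 the minus charge. In the right molecule, C2 carries a methyl group and a carbonyl group that bears a trifluoromethyl group, while C3 is a plain methylene end. Going across the arrow, C1-C2 and N9-C3 form, which closes a ring of five atoms: C1, N5, N9, C3 and C2. C2-C3 drops to a single bond, C1-N5 drops to a single bond, and the drawn charges are gone.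

As drawn, from left to right, this step is a 1,3-dipolar cycloaddition of a diazo compound to an alkene.

At the saddle point the carbonyl group is s-trans to the reacting C2-C3 double bond, and the reacting atoms form a ring of five atoms. How high does it stand? And which of the possible numbers do I mean when I write down "the barrier"?

The setting, unless another is named: electronic energy, ωB97M-V/def2-TZVP//B3LYP-D3(BJ)/def2-SVP, the gas phase, with a barrier measured from the separated molecules.

The bare starting value is an 8.9 kcal/mol barrier in electronic energy above the separated molecules at ωB97M-V/def2-TZVP//B3LYP-D3(BJ)/def2-SVP in the gas phase. Zero-point energy comes next, and the calculation has a 10.6 kcal/mol barrier in electronic energy with zero-point energy above the separated molecules at ωB97M-V/def2-TZVP//B3LYP-D3(BJ)/def2-SVP in the gas phase. Going from electronic energy to electronic energy with zero-point energy at B3LYP-D3(BJ)/def2-SVP in the gas phase raises the barrier, counted from the separated molecules, by 1.7 kcal/mol.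

The enthalpy of activation is the enthalpy difference between the saddle point and the separated molecules, where enthalpy means electronic energy plus zero-point energy, thermal motion and the pressure-volume term. For this step that entry is a 9.8 kcal/mol barrier in enthalpy above the separated molecules at ωB97M-V/def2-TZVP//B3LYP-D3(BJ)/def2-SVP in the gas phase. Going from electronic energy to enthalpy at B3LYP-D3(BJ)/def2-SVP in the gas phase moves the barrier, counted from the separated molecules, by 0.9 kcal/mol: the two values count as about the same.

Then comes free energy, with a 24.7 kcal/mol barrier in free energy (harmonic, 1 atm) above the separated molecules at ωB97M-V/def2-TZVP//B3LYP-D3(BJ)/def2-SVP in the gas phase. Going from electronic energy to free energy (harmonic, 1 atm) at B3LYP-D3(BJ)/def2-SVP in the gas phase raises the barrier, counted from the separated molecules, by 15.8 kcal/mol.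

What happens with a different treatment of the low modes? The entry there is a 24.8 kcal/mol barrier in free energy (low modes after Grimme, 1 atm) above the separated molecules at ωB97M-V/def2-TZVP//B3LYP-D3(BJ)/def2-SVP in the gas phase.

Last on the list is the standard state. Switching it gives a 22.9 kcal/mol barrier in free energy (harmonic, 1 M) above the separated molecules at ωB97M-V/def2-TZVP//B3LYP-D3(BJ)/def2-SVP in the gas phase. The same switch on the low-mode value gives a 22.9 kcal/mol barrier in free energy (low modes after Grimme, 1 M) above the separated molecules at ωB97M-V/def2-TZVP//B3LYP-D3(BJ)/def2-SVP in the gas phase.

Where does the step lead? The geometry level has a reaction energy of -21.2 kcal/mol in electronic energy between the minima at the two ends of the path at B3LYP-D3(BJ)/def2-SVP in the gas phase. The step has a reaction energy of -29.8 kcal/mol in electronic energy between the minima at the two ends of the path at ωB97M-V/def2-TZVP//B3LYP-D3(BJ)/def2-SVP in the gas phase.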